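`[CH:3]#[CH:9].CCO[BH:1]OCC>>CCO[B:1](OCC)[CH:3]=[CH2:9]`

`[CH:3]#[CH:9].C1CC1O[BH:1]OC1CC1>>C1CC1O[B:1](OC1CC1)[CH:3]=[CH2:9]`

Each of the two reactions drawn here, read from left to right, is a hydroboration of an alkyne by a free monomeric borane, boron and hydrogen adding to one side over four centres.

The single change between the two structures is the group on each oxygen atom of the borane: ethyl in the ethyl member, cyclopropyl in the cyclopropyl member. The alkyne is ethyne in both members, with C3 and C9 joined by a triple bond and one hydrogen on each carbon. The borane has a boron atom, B1, that bears H1 and two oxygen atoms. In the ethyl member each oxygen atom carries a two-carbon chain; in the cyclopropyl member each carries a three-membered carbon ring, attached through one ring carbon. The changed group stands further off from the reacting atoms: B1 gains one bond and loses another, the oxygen atoms next to B1 take part in none of the bonds that form or break, and the changed group lies beyond them. In both reactions C3-B1 forms, C9-H1 forms and B1-H1 breaks, and the triple bond between C3 and C9 becomes a double bond. Each product is a vinyl boron compound: B1 keeps both of its oxygen substituents and is bonded to C3, which retains its hydrogen, and C9 is a methylene end that carries the former H1.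

The zero of both barriers is the separated molecules; both kinds of energy are computed on one set of geometries, optimised at B3LYP-D3(BJ)/def2-SVP, with the harmonic frequencies from there; the level B3LYP-D3(BJ)/def2-SVP and the gas phase apply to every barrier here; no lower barrier is named where the two lie within 1.0 kcal/mol; for the free energies every molecule counts as an ideal gas at 1 atm and 298.15 K; at the saddle point the two molecules move as one: of two molecules' translation and rotation only one molecule's is left, and the free energy counts that loss where the electronic energy does not.

In electronic energy the calculation gives 33.2 kcal/mol for the ethyl member and 29.6 kcal/mol for the cyclopropyl member: the two lie 3.6 kcal/mol apart, and the cyclopropyl member has the lower barrier.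

In free energy the barrier is 43.6 kcal/mol for the ethyl member and 40.9 kcal/mol for the cyclopropyl member; the cyclopropyl member's is the lower by 2.7 kcal/mol.

With the change of the kind of energy the ethyl member's barrier moves by +10.4 kcal/mol and the cyclopropyl member's by +11.3 kcal/mol; the cyclopropyl member's barrier less the ethyl member's makes a gap of -3.6 kcal/mol before the change and of -2.7 kcal/mol after, a move of 0.9 kcal/mol.

Over 37 counted pairs, made of 43 reactions of this class, the same change of the kind of energy moves a barrier by 12.0 kcal/mol in the median and a pair's gap by 0.6 kcal/mol, sizes without sign; eight of ten gaps move by 1.3 kcal/mol or less; counted over the 30 pairs whose gap is called in electronic energy: the same order in free energy in 30, the other order in none, too close to call in none; the count takes in this pair too.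

When a further pair of the class is taken up, the gap in electronic energy carries over to free energy as it is, within 1.3 kcal/mol in eight cases of ten; a barrier by itself moves by 12.0 kcal/mol in the median, at least twice as far as a gap (0.6 kcal/mol); the 1.3 kcal/mol comes from the spread of the gaps' moves and says nothing of the error of the harmonic treatment.

Here the gap moves by 0.9 kcal/mol, which is within the allowance of 1.3 kcal/mol; the pair's order holds: the cyclopropyl member has the lower barrier in electronic energy and in free energy.

How often such an estimate holds was counted on some computed cases of the class; for further cases it may hold less often.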